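`C[C:6](C)=[N+:3](C1CC1)[BH3-:7]>>C[CH:6](C)[N:3](C1CC1)[BH2:7]`

`C[C:6](C)=[N+:3](c1ccccc1F)[BH3-:7]>>C[CH:6](C)[N:3](c1ccccc1F)[BH2:7]`

One class holds both reactions shown: taken from left to right as drawn, either one is a hydride shift from boron to carbon in the Lewis adduct of a borane and an imine.

One group differs between the two structures: a cyclopropyl ring in the cyclopropyl member, a 2-fluorophenyl ring in the 2-fluorophenyl member. Left-hand side, for both members: one molecule, with N3 double-bonded to C6 and single-bonded to B7. C6 carries two methyl groups. B7 carries three hydrogens, and H7 is one of them. N3 has a formal plus charge, B7 a formal minus charge. The right-hand side is again one molecule, this time with no formal charges. New there: H7-C6 forms, so C6 holds the former H7 and its two methyl groups. Gone: B7-H7 breaks, leaving two hydrogens on B7, and C6-N3 drops to a single bond. The changed group sits directly on N3 on both sides, and N3 is an atom whose bonds change. In the cyclopropyl member, a carbon of the three-membered ring is bonded to N3. In the 2-fluorophenyl member, a carbon of the six-membered ring is bonded to N3. The fluorine stands on the ring carbon next to that one, further off from the atoms whose bonds change.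

Both reaction energies are defined alike: the difference between the reactant and the product, each at its lowest located minimum, with the left-hand side subtracted; a difference of 1.0 kcal/mol or less is too close to call; above that, the lower reaction energy is the more negative or less positive one; neither the kind of energy nor the level changes: each number is an electronic reaction energy at B3LYP-D3(BJ)/def2-SVP; structures are not part of the comparison: reactants and products are the gas-phase ones in both media.

The reaction energies in the gas phase are -24.1 kcal/mol (the cyclopropyl member) and -24.4 kcal/mol (the 2-fluorophenyl member): a difference of 0.3 kcal/mol, too close to call.

The cyclopropyl member has a reaction energy of -16.7 kcal/mol in a conductor-like polarizable continuum model of acetonitrile, the 2-fluorophenyl member one of -18.1 kcal/mol, so that the 2-fluorophenyl member lies 1.4 kcal/mol lower.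

Run the 2-fluorophenyl member's reaction forwards and the cyclopropyl member's backwards, on paper: the energy of that exchange is the 2-fluorophenyl member's reaction energy less the cyclopropyl member's.

On going from the gas phase to the conductor-like model of acetonitrile the reaction energy of the cyclopropyl member shifts by +7.4 kcal/mol, the one of the 2-fluorophenyl member by +6.3 kcal/mol; that takes the difference from -0.3 kcal/mol to -1.4 kcal/mol: a change of 1.1 kcal/mol.

From 80 reactions of this class 115 pairs were formed and counted: 0.6 kcal/mol is the median size of a difference's change, 5.5 kcal/mol that of a reaction energy's shift; in eight pairs out of ten the change is 1.0 kcal/mol or less; for the 79 pairs that can be ranked in the gas phase, the ranking in the conductor-like model of acetonitrile is the same in 69, reversed in none and too close to call in 10; the pairs counted for the class include this pair.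

Looking ahead to the next pair of this class, estimate the difference in the conductor-like model of acetonitrile by the one in the gas phase; eight times out of ten the two lie within 1.0 kcal/mol; in 69 of the 79 ranked pairs the lower member stays the same; single reaction energies are shifted at least twice as much, 5.5 kcal/mol against 0.6 kcal/mol in the median; the accuracy of the continuum model is not what these counts test.

Carried over unchanged, this pair's difference would be off by 1.1 kcal/mol, outside the 1.0 kcal/mol allowed; the call is too close in the gas phase; in the conductor-like model of acetonitrile the lower reaction energy belongs to the 2-fluorophenyl member.

How often such an estimate holds was counted on some computed cases of the class; for further cases it may hold less often.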